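The reactant `C[C@H:7]1[CH2:6][C:3](C2CCC2)=[N:9]1` is a four-membered ring holding one nitrogen atom and one double bond. A methyl group sits on C7, and a cyclobutyl group sits on C3, the carbon doubly bonded to N9. C6 is a methylene that stands between C3 and C7, and N9 bears no substituent.

The step as drawn is `C[C@H:7]1[CH2:6][C:3](C2CCC2)=[N:9]1>>C/[CH:7]=[N:9]/[C:3](C1CCC1)=[CH2:6]`. As drawn, from left to right, this step is a four-electron ring opening of a 1-azetine.

Which bonds change? C6-C7 breaks, which opens the ring. C6-C3 rises to a double bond, N9-C7 rises to a double bond, and C3-N9 drops to a single bond. The methyl group stays on C7 and the cyclobutyl group stays on C3.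

How far has C6-C7 stretched at the saddle point? The optimised reactant has C6-C7 measuring 1.56 Å at the reactant end of the path. The saddle point shows C6-C7 measuring 2.11 Å at the transition state.

Where do the four bonds stand in that structure? The bond orders are of Wiberg's kind, in the IAO basis and the charges are IAO charges, at B3LYP-D3(BJ)/def2-SVP. The breaking bond appears there with a bond order of 0.58 for C6-C7 at the transition state, and C6-C7 has made 44% of its change in bond order. The other three appear with a bond order of 1.31 for C6-C3, a bond order of 1.32 for N9-C7 and a bond order of 1.54 for C3-N9. This is a central transition state, and the path runs in one stage.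

Do the two carbons of the breaking bond take on charge as they part? The reactant has C6 with a charge of -0.30 e at the reactant end of the path and C7 with a charge of 0.03 e. The saddle point has C6 with a charge of -0.37 e at the transition state and C7 with a charge of 0.07 e.

How high is the climb to this saddle point? Unless something else is named, an energy here is an electronic energy at ωB97M-V/def2-TZVP on geometries from B3LYP-D3(BJ)/def2-SVP in the gas phase, and a barrier is counted from the minimum at the reactant end of the path. With the saddle point and the minima on both sides kept as optimised at B3LYP-D3(BJ)/def2-SVP, the barrier in electronic energy above the minimum at the reactant end of the path in the gas phase comes to 32.6 kcal/mol at B3LYP-D3(BJ)/def2-SVP, 37.0 kcal/mol at M06-2X/6-31G(d), 35.7 kcal/mol at PBE0-D3(BJ)/def2-SVP, 36.7 kcal/mol at ωB97X-D/6-311+G(d,p) and 35.4 kcal/mol at ωB97M-V/def2-TZVP.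

Does a continuum medium shift the climb? Going from the gas phase to the SMD (solvation model based on density) continuum model of acetonitrile at B3LYP-D3(BJ)/def2-SVP, in electronic energy, raises the barrier, counted from the reactant at its lowest located minimum, by 1.3 kcal/mol. Going from the gas phase to the SMD (solvation model based on density) continuum model of toluene at B3LYP-D3(BJ)/def2-SVP, in electronic energy, moves the barrier, counted from the reactant at its lowest located minimum, by 0.9 kcal/mol, which counts as about the same.

Where does the step end, once the ring is open? The product `C=C(/N=C/C)C1CCC1` comes with a reaction energy in electronic energy between the minima at the two ends of the path at ωB97M-V/def2-TZVP//B3LYP-D3(BJ)/def2-SVP in the gas phase that comes to -2.4 kcal/mol.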